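Let us start with what is drawn on the board. The diene `[CH2:9]=[CH:4][CH:3]=[CH2:7]` carries only hydrogens, with C9 and C7 as its methylene ends. In the alkene `CO/[CH:2]=[CH:6]/C=O`, C2 bears the methoxy group and C6 bears the aldehyde group. C9-C2 forms and C7-C6 forms, so a six-membered carbon ring closes. C4-C3 rises to a double bond, while C9-C4, C3-C7 and C2-C6 each drop to a single bond. The path we look at is the endo one, with the diene s-cis.

How high is the climb? The forecaster reasoned that the methoxy group on C2 partly undoes what the aldehyde on C6 does for reactivity. It expected a climb above that of the bare enal, but it thought that the conjugated carbonyl should still keep it below that of an unactivated alkene. For the reaction energy, the forecaster reasoned that two pi bonds are traded for two sigma bonds. It expected strong heat release, somewhat reduced because the alkene would give up its push-pull conjugation and, as the forecaster mistakenly supposed, the neighbouring groups would end up cis, when in fact the E alkene leaves them trans.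

Now we need a convention: barriers are counted from the separated molecules; unless something else is named they are given in electronic energy, in the gas phase, at ωB97M-V/def2-TZVP//B3LYP-D3(BJ)/def2-SVP. With that fixed, the calculation gives a barrier of 24.6 kcal/mol in electronic energy above the separated molecules at ωB97M-V/def2-TZVP//B3LYP-D3(BJ)/def2-SVP in the gas phase. On the height of the climb, the blind forecast of 20.5 kcal/mol for the barrier in electronic energy above the separated molecules at ωB97M-V/def2-TZVP//B3LYP-D3(BJ)/def2-SVP in the gas phase came out 4.1 kcal/mol too low. The product side comes out with a -37.8 kcal/mol reaction energy in electronic energy between the separate, relaxed molecules of the two sides at ωB97M-V/def2-TZVP//B3LYP-D3(BJ)/def2-SVP in the gas phase. The blind forecast of -36.0 kcal/mol for the reaction energy in electronic energy between the separate, relaxed molecules of the two sides at ωB97M-V/def2-TZVP//B3LYP-D3(BJ)/def2-SVP in the gas phase came out 1.8 kcal/mol too high, which counts as a hit.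

Next we ask from where we count. The two partners can meet in a complex, and from that zero we find a barrier of 24.2 kcal/mol in electronic energy above the complex of the two partners at ωB97M-V/def2-TZVP//B3LYP-D3(BJ)/def2-SVP in the gas phase.

Then we keep the geometries and change the level: the barrier in electronic energy above the separated molecules in the gas phase, always with the saddle point and the minima on both sides as optimised at B3LYP-D3(BJ)/def2-SVP, comes to 18.3 kcal/mol at B3LYP-D3(BJ)/def2-SVP, 18.0 kcal/mol at B3LYP-D3(BJ)/6-31G(d), 15.8 kcal/mol at PBE0-D3(BJ)/def2-SVP, 19.6 kcal/mol at PBE0-D3(BJ)/def2-TZVP and 24.6 kcal/mol at ωB97M-V/def2-TZVP. For the other double-zeta basis, set against B3LYP-D3(BJ)/def2-SVP, B3LYP-D3(BJ)/6-31G(d)//B3LYP-D3(BJ)/def2-SVP moves the barrier, counted from the separated molecules, by 0.3 kcal/mol, which counts as about the same, both in electronic energy in the gas phase. Changing the functional, set against B3LYP-D3(BJ)/def2-SVP, PBE0-D3(BJ)/def2-SVP//B3LYP-D3(BJ)/def2-SVP lowers the barrier, counted from the separated molecules, by 2.5 kcal/mol, both in electronic energy in the gas phase. With the triple-zeta basis, set against B3LYP-D3(BJ)/def2-SVP, PBE0-D3(BJ)/def2-TZVP//B3LYP-D3(BJ)/def2-SVP raises the barrier, counted from the separated molecules, by 1.3 kcal/mol, both in electronic energy in the gas phase.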